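`C[C@H:3]1[C:7](c2ccccc2)=[CH:1][CH2:9][S:8]1(=O)=O`

Note to self, on the sulfur ring that opens up. C3 carries a methyl group and one hydrogen, is the stereocentre of the molecule and is bonded directly to S8. C7, its neighbour in the ring, carries the phenyl group and is double-bonded to C1. C1 has a single hydrogen. C9 is a plain methylene group linking C1 to S8, and S8 itself bears two oxygens. So the sulfur has a carbon on each side: the methyl-bearing C3 on one, the methylene C9 on the other.

The step as drawn: `C[C@H:3]1[C:7](c2ccccc2)=[CH:1][CH2:9][S:8]1(=O)=O>>C/[CH:3]=[C:7](\c1ccccc1)[CH:1]=[CH2:9].O=[S:8]=O`.

Walking round the ring gives S8, C3, C7, C1, C9 and back to S8, five atoms with one carbon-carbon double bond among them. The right-hand side has two molecules: a diene built on the four ring carbons, with the methyl and phenyl groups still on their carbons, and the small sulfur fragment with both its oxygens.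

Now bond by bond. C3-S8 breaks and C9-S8 breaks, so both links from the sulfur to the ring are lost. C3-C7 rises to a double bond, C1-C9 rises to a double bond, and C7-C1 drops to a single bond. Every carbon-carbon link of the diene already stands in the ring, so the carbon skeleton stays intact and only its bond pattern changes. The stereocentre at C3 is gone in the product, where C3 is a doubly bonded carbon with a defined geometry, and C9 ends up as a methylene end.

So how high is the saddle point between the ring and the two products?

No structure was relaxed in a solvent: each number there rests on single points at the gas-phase geometries and is set against the gas phase; energies are electronic, at B3LYP-D3(BJ)/def2-SVP, the barrier counted from the minimum at the reactant end of the path; 0.5 kcal/mol or less counts as about the same.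

For this extrusion, the calculation gives a barrier of 19.8 kcal/mol in the gas phase.

With the conductor-like model, acetonitrile raises the barrier by 1.5 kcal/mol; toluene raises it by 0.9 kcal/mol.

With SMD, acetonitrile raises the barrier by 1.6 kcal/mol; toluene raises it by 0.9 kcal/mol.

The conductor-like model and SMD lie within 0.5 kcal/mol of each other in the barrier, for each solvent.

S8 keeps both its oxygens in every structure of the step.

Charges are IAO charges.

The labelled atoms are the four ring carbons C3, C7, C1 and C9 and the sulfur S8: C3-S8 and C9-S8 break, C3-C7 and C1-C9 rise to double bonds, and C7-C1 drops to a single bond.

At the transition state the labelled atoms bear 0.62 e less charge, signs aside, than at the reactant end of the path.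

In every 100 steps computed alike whose labelled atoms bear over 0.10 e less charge, signs aside, at the transition state, acetonitrile in the conductor-like model lowers the barrier in 31, raises it in 32 and leaves it about the same in 37: this step belongs to the 32 with the higher barrier; in SMD acetonitrile raises this step's barrier. With the geometries unchanged, a better level, ωB97M-V/def2-TZVP, gives this step a gas-phase barrier of 32.9 kcal/mol.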